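Exam question: for the step `CCC[Si-:7](CCC)[S@H+:4]CC>>CCC[SiH:7](CCC)[S:4]CC`, follow the reacting atoms from the reactant end of the path to the product end, and state where the transition state lies and how high the barrier is.

Answer. Start from the reactant, `CCC[Si-:7](CCC)[SH+:4]CC`. Si7 carries two propyl groups and a formal negative charge, and its third bond goes to S4. S4 carries an ethyl group, H4 and a formal positive charge, so the two charged atoms stand next to each other. The product, `CCC[SiH:7](CCC)[S:4]CC`, has the same propyl groups on Si7 and the same ethyl group on S4, and both formal charges are gone. The former H4 is now bonded to Si7, which has four bonds as drawn, and S4 has two. Each side of the arrow is neutral overall: the reactant by its two opposite formal charges, the product by having none.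

As drawn, from left to right, this step is a shift of a hydrogen from sulfur to silicon in the Lewis adduct of a silylene with a single thiol molecule, the second half of the insertion into the S-H bond, computed in the gas phase.

Reading the two drawings against each other, Si7-H4 forms and S4-H4 breaks. Si7 has no hydrogen in the reactant, and S4 has none in the product. Si7-S4 is drawn as a single bond on both sides, and no carbon atom changes a bond as drawn. H4 therefore passes between two atoms that are already joined to each other.

What is open now needs the calculation. Here the level is B3LYP-D3(BJ)/def2-SVP in the gas phase, energies are told in electronic energy and a barrier is measured from the minimum at the reactant end of the path, save where something else is named. The bond orders are of Wiberg's kind, in the IAO basis. The path runs in one stage.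

Where on the path does the transition state lie? The transition state lies at 58% of the stretch of the path in which the bonds change.

How far have the forming and the breaking bond come at that point? Early or late is judged here by the bond orders: on average the two forming and breaking bonds have come 52% of their way at the transition state (early under 40%, late over 60%), which makes it central; the place on the way, in per cent of the stretch, is a second measure.

What are the distances from H4 to Si7 and to S4 at the saddle point? 58% of the way along the stretch of the path in which the bonds change, the electronic energy at B3LYP-D3(BJ)/def2-SVP in the gas phase lies 9.0 kcal/mol above the minimum at the reactant end of the path; Si7-H4 measures 1.73 Å (bond order 0.47), S4-H4 measures 1.58 Å (0.49).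

How high is the barrier? The climb comes out as a 9.0 kcal/mol barrier above the minimum at the reactant end of the path, in electronic energy at B3LYP-D3(BJ)/def2-SVP in the gas phase. Beside it stands a 12.1 kcal/mol barrier above the minimum at the reactant end of the path, in electronic energy at ωB97M-V/def2-TZVP//B3LYP-D3(BJ)/def2-SVP in the gas phase.

Then watch H4 between Si7 and S4 once more: 91% of the way along the stretch of the path in which the bonds change, the electronic energy at B3LYP-D3(BJ)/def2-SVP in the gas phase lies 2.6 kcal/mol above the minimum at the reactant end of the path; Si7-H4 measures 1.53 Å (bond order 0.81), S4-H4 measures 1.97 Å (0.14).

The path goes on beyond the point at 91% of that stretch: the energy there is still 55.8 kcal/mol above the minimum at the product end of the path. The calculation gives a reaction energy that comes to -53.2 kcal/mol between the minima at the two ends of the path, in electronic energy at B3LYP-D3(BJ)/def2-SVP in the gas phase.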